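The bonds that have to be made and broken are read from the labelled reaction `C[N+:3](C)([O-:7])[C:4]1(C2OCCO2)CC[CH2:1]1>>C[N:3](C)[OH:7].C1COC([C:4]2=[CH:1]CC2)O1`. The step drawn here, read from left to right, is a Cope elimination. H1-O7 is the new bond on the product side, and H1-C1 and C4-N3 are gone. H1 passes from C1 to O7, and N3 leaves C4. The reactant `C[N+:3](C)([O-:7])[C:4]1(C2OCCO2)CC[CH2:1]1` is an amine oxide whose carbon skeleton is a four-membered ring. N3 carries two methyl groups, O7 and C4, and it bears the formal positive charge, with the formal negative charge on O7. C4 is a ring carbon with no hydrogen: its substituents are N3 and a dioxolane ring, attached through the carbon between that ring's two oxygen atoms. C1, the ring neighbour of C4, is a methylene carbon that holds H1 and one further hydrogen. Two neutral molecules stand on the product side. One is dimethylhydroxylamine `C[N:3](C)[OH:7]`, which contains N3 and O7. The other is the cyclobutene `[CH:1]1=[C:4](C2OCCO2)CC1`, in which C1-C4 rises to a double bond. In this alkene, C4 bears the dioxolane ring and C1 bears one hydrogen. The geometries come from B3LYP-D3(BJ)/def2-SVP and stay the same at both levels; electronic energies in the gas phase are used throughout; each reaction energy is taken between the separate, relaxed molecules of the two sides. For this step the calculation gives a reaction energy of 14.2 kcal/mol at B3LYP-D3(BJ)/def2-SVP and of 9.1 kcal/mol at B3LYP-D3(BJ)/def2-TZVP: a shift of -5.1 kcal/mol. For this class (81 counted steps), shifts run from -4.4 kcal/mol to -2.0 kcal/mol in eight cases of ten, with a median of -3.1 kcal/mol; this step, one of those counted, lies under that span. Given a further step of the class, take 3.1 kcal/mol off its reaction energy at B3LYP-D3(BJ)/def2-SVP to estimate the one at B3LYP-D3(BJ)/def2-TZVP, usually to within 1.3 kcal/mol, as far as that span reaches from the median; what the margin covers is the shift's spread among the counted steps, not the error of either level. Worked on this step, 14.2 kcal/mol less 3.1 kcal/mol makes 11.1 kcal/mol; at B3LYP-D3(BJ)/def2-TZVP the calculation gives 9.1 kcal/mol, a gap of 2.0 kcal/mol, outside the margin; the rule aside, 5.1 kcal/mol separates the value at B3LYP-D3(BJ)/def2-SVP from the value at B3LYP-D3(BJ)/def2-TZVP.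

How often such an estimate holds was counted on some computed cases of the class; for further cases it may hold less often.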